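Which groups sit on the reacting atoms of `[H]/N=[CH:6]/[C@@H:3](C)[O:5][C:4](=O)O`? C3 is a stereocentre that bears a methyl group and a hydrogen, and it stands between O5 and C6. C6 is the carbon of an imine: it bears a hydrogen and a double bond to a nitrogen, and that nitrogen carries a hydrogen of its own. O5 is a single oxygen that links C3 to C4. C4 is the carbon of a carbonic acid half ester, with a carbonyl oxygen and a hydroxyl group beside O5.

What is the step as drawn? One molecule gives two: `[H]/N=[CH:6]/[C@@H:3](C)[O:5][C:4](=O)O>>C[CH:3]=[O:5].[H]/N=[CH:6]/[C:4](=O)O`.

In this step, as in every member of its class, a carbon-carbon bond forms, a carbon-carbon bond breaks, a carbon-oxygen bond breaks and a carbon-oxygen single bond becomes a double bond; the members are steps that start from one molecule, all from two public data sets and recomputed here. Membership goes by the changing bonds and by which of them share an atom, not by what else the molecule bears; the largest member has 10 non-hydrogen atoms.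

Which bonds change, and between which atoms? C3-C6 breaks, and C4-O5 breaks. C4-C6 forms, a new bond between the imine carbon and the carbonyl carbon. C3-O5 rises to a double bond. At the saddle point the reacting atoms C3, O5, C4 and C6 form a ring of four atoms.

What is new in the products? In `C[CH:3]=[O:5]` C3 is an aldehyde carbon and is no stereocentre. In `[H]/N=[CH:6]/[C:4](=O)O` the imine carbon C6 bears the carboxylic acid group built on C4.

B3LYP-D3(BJ)/def2-SVP for energies, geometries and harmonic frequencies alike, an ideal gas at 298.15 K and 1 atm; in this class one molecule passes through the saddle point, and barriers count from the minimum at the reactant end of the path. To reach a free energy of activation the electronic barrier is corrected for zero-point energy, for thermal enthalpy and, through minus the temperature times its change, for entropy.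

This step's barrier: 95.5 kcal/mol in electronic energy, 92.3 kcal/mol in free energy; the correction is -3.2 kcal/mol.

Among 101 steps of this class the correction runs from -4.7 kcal/mol to -1.3 kcal/mol in four cases of five, with -2.6 kcal/mol as its median; the step told here lies inside that range.

An estimate for a further step of the class: its electronic barrier with 2.6 kcal/mol taken off, give or take 2.1 kcal/mol; at least four counted steps in five bear that out. The rule's answer for this step is 92.9 kcal/mol, the calculated barrier 92.3 kcal/mol; they part by 0.6 kcal/mol: inside the margin.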